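Look first at what sits on the reacting atoms. In `COC(=O)[C:1](OC(C)=O)=[CH2:2]` the alkene carbon C1 carries both a methyl ester group and an acetoxy group, while C2 is a bare methylene end. The partner `[CH:9]#[N+:8][O-:6]` is a chain of three atoms: C9 with its one hydrogen, the positively charged N8, and the negatively charged O6. Which bonds must appear? C9-C1 forms and O6-C2 forms, so a ring of five atoms closes, and in the product `COC(=O)[C@:1]1(OC(C)=O)[CH:9]=[N:8][O:6][CH2:2]1` C1 has four substituents other than hydrogen.

How high would you put the barrier from the drawing alone? The forecaster reasoned, probably mistakenly, that the two groups on C1 make it the more receptive end of the alkene for the carbon of the three-atom partner; with such alkenes that carbon usually prefers the bare methylene end, here C2. It thought that the same two groups would also make the approach to C1 costlier, so it expected the supposed benefit to be offset and the barrier to be an ordinary one for this kind of ring closure. For the reaction energy, the forecaster argued that trading two pi bonds for two sigma bonds in a five-membered ring should release a great deal of energy. It expected the fully substituted C1 and the lost conjugation of the ester to trim that gain somewhat.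

Now a convention, stated once: energies are given in electronic energy at ωB97M-V/def2-TZVP//B3LYP-D3(BJ)/def2-SVP in the gas phase, unless something else is named, and a barrier is counted from the separated molecules. For the saddle point the calculation gives a 15.2 kcal/mol barrier in electronic energy above the separated molecules at ωB97M-V/def2-TZVP//B3LYP-D3(BJ)/def2-SVP in the gas phase. On the height of the climb, the blind forecast of 13.0 kcal/mol for the barrier in electronic energy above the separated molecules at ωB97M-V/def2-TZVP//B3LYP-D3(BJ)/def2-SVP in the gas phase lies 2.2 kcal/mol under the calculated value. The product side comes out with a reaction energy of -46.8 kcal/mol in electronic energy between the separate, relaxed molecules of the two sides at ωB97M-V/def2-TZVP//B3LYP-D3(BJ)/def2-SVP in the gas phase. The blind forecast of -42.0 kcal/mol for the reaction energy in electronic energy between the separate, relaxed molecules of the two sides at ωB97M-V/def2-TZVP//B3LYP-D3(BJ)/def2-SVP in the gas phase lies 4.8 kcal/mol over the calculated value.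

Is that one figure the barrier? It is one of several, so walk through the kinds of energy with me. With the vibrational ground level included, going from electronic energy to electronic energy with zero-point energy at B3LYP-D3(BJ)/def2-SVP in the gas phase raises the barrier, counted from the separated molecules, by 1.3 kcal/mol. Next, going from electronic energy to enthalpy at B3LYP-D3(BJ)/def2-SVP in the gas phase moves the barrier, counted from the separated molecules, by 0.3 kcal/mol, which counts as about the same. The free energy of activation is the difference in free energy between the saddle point and the starting molecules, thermal and entropic terms included, and it is the quantity that enters a rate expression. Here you get a 27.7 kcal/mol barrier in free energy (harmonic, 1 atm) above the separated molecules at ωB97M-V/def2-TZVP//B3LYP-D3(BJ)/def2-SVP in the gas phase. Treat the low modes differently and you have a 28.1 kcal/mol barrier in free energy (low modes after Grimme, 1 atm) above the separated molecules at ωB97M-V/def2-TZVP//B3LYP-D3(BJ)/def2-SVP in the gas phase. Change the standard state as well and you read a 26.2 kcal/mol barrier in free energy (low modes after Grimme, 1 M) above the separated molecules at ωB97M-V/def2-TZVP//B3LYP-D3(BJ)/def2-SVP in the gas phase.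

What do other levels say on the same geometries? Side by side, keeping the structures of the saddle point and of the minima on both sides as B3LYP-D3(BJ)/def2-SVP gave them, the barrier in electronic energy above the separated molecules in the gas phase is 10.9 kcal/mol at B3LYP-D3(BJ)/def2-SVP, 8.7 kcal/mol at B3LYP-D3(BJ)/6-31G(d), 17.6 kcal/mol at M06-2X/def2-TZVP, 17.9 kcal/mol at ωB97X-D/def2-TZVP and 15.2 kcal/mol at ωB97M-V/def2-TZVP. Last, the surroundings: going from the gas phase to the SMD (solvation model based on density) continuum model of toluene at B3LYP-D3(BJ)/def2-SVP, in electronic energy, raises the barrier, counted from the separated molecules, by 1.4 kcal/mol, and going from the gas phase to the SMD (solvation model based on density) continuum model of acetonitrile at B3LYP-D3(BJ)/def2-SVP, in electronic energy, raises the barrier, counted from the separated molecules, by 2.4 kcal/mol.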